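The forecaster had the drawing to go on, the same one a chemist would sketch before setting up the reaction: `CN(C)C(=O)[N-:6]/[N+:4](C)=[N:8]/C.Br[C:3]#[CH:7]>>CN(C)C(=O)[N:6]1[N:4](C)[N:8](C)[CH:7]=[C:3]1Br`. Apart from that drawing it saw the bonds that change, the level and the medium. Every energy and every distance from the calculation stayed hidden from it.

The step drawn here, read from left to right, is a 1,3-dipolar cycloaddition of an azimine to an alkyne.

Partner A is `C/[N:8]=[N+:4](\C)[N-:6]C(=O)N(C)C`, which bears N4, N6 and N8, and partner B is `[CH:7]#[C:3]Br`, which bears C3 and C7. N6 bears the formal negative charge and the carbonyl group, N4 in the middle bears the formal positive charge and one methyl group, and N8 at the other end bears the second methyl group. C3 bears the bromine and C7 the hydrogen. N8-C7 and N6-C3 are the two new bonds, and they close a ring of five atoms: N6, N4, N8, C7 and C3. In the product, C7 and C3 are joined by a double bond, and the N4-N8 double bond has become a single bond.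

The forecaster reasoned that the methyl kept on N4 would hold the energy released to a moderate amount. It expected the transition state to stand before the midpoint of the path, which would make it early. The forecaster judged N6 to be the more nucleophilic end of the dipole on account of its formal charge. It judged N8 to be the more electrophilic end. The bromine was thought to make C3 the preferred site for N6. C7 should then be the better donor toward N8. The forecaster concluded that N6-C3 would be the shorter of the two forming bonds at the saddle point. The forecaster inferred a length for each of them, and it expected both to stay long against their lengths in the product. The forecaster pictured azimines as reactive dipoles with a small gap between their frontier orbitals, and it judged the bromine-bearing alkyne a reasonably activated partner. The forecaster inferred a figure for the barrier from these two judgments.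

Turning to the calculation, the level is ωB97M-V/def2-TZVP//B3LYP-D3(BJ)/def2-SVP in the gas phase and the energies are given in electronic energy, unless something else is named; a barrier is counted from the separated molecules. The path runs in one stage. How high is the climb to the saddle point? In the calculation, keeping the structures of the saddle point and of the minima on both sides as B3LYP-D3(BJ)/def2-SVP gave them, the barrier in electronic energy above the separated molecules in the gas phase is 8.1 kcal/mol at B3LYP-D3(BJ)/def2-SVP, 12.6 kcal/mol at B3LYP-D3(BJ)/def2-TZVP, 11.5 kcal/mol at PBE0-D3(BJ)/def2-TZVP, 16.6 kcal/mol at ωB97X-D/def2-TZVP and 14.5 kcal/mol at ωB97M-V/def2-TZVP. The blind forecast of 14.0 kcal/mol for the barrier in electronic energy above the separated molecules at ωB97M-V/def2-TZVP//B3LYP-D3(BJ)/def2-SVP in the gas phase lies 0.5 kcal/mol under the calculated value and counts as a hit. For the step as a whole the calculation comes to a reaction energy of -62.3 kcal/mol in electronic energy between the separate, relaxed molecules of the two sides at ωB97M-V/def2-TZVP//B3LYP-D3(BJ)/def2-SVP in the gas phase.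

Now the new bonds, beginning with the one to the hydrogen-bearing carbon. The optimised structures have N8-C7 measuring 1.40 Å at the product end of the path and N8-C7 measuring 2.05 Å at the transition state. The forecast of 2.35 Å for N8-C7 is 0.30 Å longer than the calculated value. On the bromine-bearing carbon, the structures have N6-C3 measuring 1.42 Å at the product end of the path and N6-C3 measuring 2.28 Å at the transition state. The forecast of 2.20 Å for N6-C3 is 0.08 Å shorter than the calculated value and counts as a hit. N8-C7 at the transition state, 2.05 Å, is shorter than N6-C3, 2.28 Å. The forecast that N6-C3 would be the shorter forming bond does not hold.

What does it cost to bring each partner to its shape at the saddle point? The electronic distortion energy of partner B at B3LYP-D3(BJ)/def2-SVP in the gas phase, 12.9 kcal/mol, is larger than that of partner A, 8.4 kcal/mol. Alongside these costs the calculation has an electronic interaction energy of -13.3 kcal/mol between the two distorted partners at the transition state at B3LYP-D3(BJ)/def2-SVP in the gas phase.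

Next come the electrons. By bond order is meant the Wiberg bond order in the IAO basis, by charge the IAO charge, at B3LYP-D3(BJ)/def2-SVP. Partner A has given up 0.08 e of charge at the transition state, and partner B has taken up 0.08 e of charge at the transition state.

How far have the bonds come at the saddle point? The new links show a bond order of 0.38 for N8-C7 at the transition state and a bond order of 0.26 for N6-C3. The old framework shows a bond order of 1.33 for N8-N4, a bond order of 1.28 for N4-N6 and a bond order of 2.45 for C7-C3. N8-C7 has made 34% of its change in bond order, and N6-C3 has made 25% of its change in bond order. On average the two forming bonds stand at 29% of their change in bond order. The blind forecast that the transition state would be early holds: the saddle point is early.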